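On seeing the structures in `CCOC(=O)[C:2]#[N+:5][S-:7].C[C:1](C)=[CH:8]C=O>>CCOC(=O)[C:2]1=[N:5][S:7][C@@H:8](C=O)[C:1]1(C)C`, the forecaster thought of a linear dipole carrying an ester group meeting an alkene polarized by its aldehyde group. As drawn, from left to right, this step is a 1,3-dipolar cycloaddition of a nitrile sulfide to an alkene. Partner A is `CCOC(=O)[C:2]#[N+:5][S-:7]`, which bears C2, N5 and S7, and partner B is `C[C:1](C)=[CH:8]C=O`, which bears C1 and C8.

In partner A, C2 carries the ester group, N5 stands between C2 and S7, and S7 ends the chain. As drawn, N5 bears a formal positive charge and S7 a formal negative one. In partner B, C1 bears two methyl groups, while C8 bears a hydrogen and the aldehyde group. The new bonds are C2-C1 and S7-C8. C1-C8 drops to a single bond, and C2-N5 drops to a double bond. The product is a five-membered ring holding one nitrogen and one sulfur.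

The forecaster reasoned that the ester group should make sulfur the more nucleophilic end of the dipole. It reasoned that the aldehyde group should leave C1 electrophilic and C8 relatively electron-rich. It judged that pairing S7 with C8 and C2 with C1 would run against that polarity. C2 would also have to approach a carbon carrying two methyl groups, and both factors should push the barrier above that of a well-matched pairing. The forecaster expected S7-C8 to be the greater distance at the transition state, since sulfur would form longer bonds than carbon, and it thought that C2-C1 should be stretched by the substituted carbon. With such a barrier and two bonds forming, the transition state should sit neither very early nor very late, roughly midway along the path.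

The geometry of the saddle point comes next. The optimised structure has C2-C1 at 2.21 Å at the transition state. The forecast of 2.30 Å for C2-C1 came out 0.09 Å too long, which counts as a hit. On the sulfur side of the ring, the same structure has S7-C8 at 2.82 Å. The forecast of 2.45 Å for S7-C8 came out 0.37 Å too short. The closed ring has C2-C1 at 1.54 Å at the product end of the path and S7-C8 at 1.87 Å.

How high is the step? What follows is electronic energy at ωB97M-V/def2-TZVP on geometries from B3LYP-D3(BJ)/def2-SVP in the gas phase wherever nothing else is named, with each barrier counted from the separated molecules. The climb comes out as a barrier in electronic energy above the separated molecules at ωB97M-V/def2-TZVP//B3LYP-D3(BJ)/def2-SVP in the gas phase that comes to 8.4 kcal/mol. The blind forecast of 22.0 kcal/mol for the barrier in electronic energy above the separated molecules at ωB97M-V/def2-TZVP//B3LYP-D3(BJ)/def2-SVP in the gas phase came out 13.6 kcal/mol too high. Between the two sides of the step stands a -53.5 kcal/mol reaction energy in electronic energy between the separate, relaxed molecules of the two sides at ωB97M-V/def2-TZVP//B3LYP-D3(BJ)/def2-SVP in the gas phase. Along the path the bonds change in one stage.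

The orbitals of the separate molecules offer a further view of the pairing. Partner A has the HOMO of partner A at -6.5 eV at B3LYP-D3(BJ)/def2-SVP and the LUMO of partner A at -2.4 eV at B3LYP-D3(BJ)/def2-SVP. Partner B has the HOMO of partner B at -6.8 eV at B3LYP-D3(BJ)/def2-SVP and the LUMO of partner B at -1.7 eV at B3LYP-D3(BJ)/def2-SVP. The gap from the HOMO of partner A to the LUMO of partner B at B3LYP-D3(BJ)/def2-SVP, 4.7 eV, is larger than the gap from the HOMO of partner B to the LUMO of partner A at B3LYP-D3(BJ)/def2-SVP, 4.4 eV.

The electron distribution and the bonds at the saddle point remain. By bond order is meant the Wiberg bond order in the IAO basis, by charge the IAO charge, at B3LYP-D3(BJ)/def2-SVP. Partner A has given up 0.04 e of charge at the transition state, and partner B has taken up 0.04 e of charge at the transition state. The two contacts of the ring show a C2-C1 bond order of 0.31 at the transition state and an S7-C8 bond order of 0.19. The two multiple bonds of the starting molecules stand at a C2-N5 bond order of 2.09 and a C1-C8 bond order of 1.49.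

How far along the path does this structure stand? C2-C1 has made 32% of its change in bond order, and S7-C8 has made 21% of its change in bond order. The two forming bonds have made 26% of their change in bond order on average. The blind forecast that the transition state would be central does not hold: the transition state is early.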